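Which bonds change in the step `COC(=O)[N-:8]/[N+:6](C)=[N:9]/C.CO[C:1]#[CH:5]>>COC(=O)[N:8]1[N:6](C)[N:9](C)[C:1](OC)=[CH:5]1`, and what does the calculation give for this step and for a further one of its class?

Two bonds have to be made, N9-C1 and N8-C5, and no bond breaks outright. As drawn, from left to right, this step is a 1,3-dipolar cycloaddition of an azimine to an alkyne.

The azimine `C/[N:9]=[N+:6](\C)[N-:8]C(=O)OC` is an open chain of three nitrogens. N8, at one end, carries a formal negative charge and a methoxycarbonyl group. N6, in the middle, carries a formal positive charge and a methyl group. N9, at the other end, bears a methyl group and is joined to N6 by a double bond. The alkyne `[CH:5]#[C:1]OC` is methoxyacetylene: C1 bears the methoxy group through its oxygen, C5 is the terminal carbon with one hydrogen, and C1-C5 is a triple bond.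

The product `COC(=O)[N:8]1[CH:5]=[C:1](OC)[N:9](C)[N:6]1C` is a neutral five-membered ring of the three nitrogens and the two alkyne carbons, with no formal charges. The new bond N9-C1 joins the methyl-bearing end nitrogen to the methoxy-bearing carbon. The new bond N8-C5 joins the nitrogen with the methoxycarbonyl group to the carbon with the hydrogen. N9-N6 drops to a single bond, and C1-C5 stands in the ring as a double bond.

The comparison is of electronic energies in the gas phase; a reaction energy is the difference between the separate, relaxed molecules of the two sides; both levels are run on one set of geometries, from B3LYP-D3(BJ)/def2-SVP. The reaction energy of this step is -73.6 kcal/mol at B3LYP-D3(BJ)/def2-SVP, -64.1 kcal/mol at B3LYP-D3(BJ)/def2-TZVP: the reaction energy shifts by +9.5 kcal/mol. Over 413 counted steps of this class, the median shift is +9.5 kcal/mol, with eight of ten between +7.8 kcal/mol and +11.4 kcal/mol; this step, one of those counted, lies inside that span. As to a further step of the class, the estimate of the reaction energy at B3LYP-D3(BJ)/def2-TZVP is the value at B3LYP-D3(BJ)/def2-SVP plus 9.5 kcal/mol, allowing 1.9 kcal/mol (how far the span above reaches from its median); that margin is on the change of level alone. On this step -73.6 kcal/mol plus 9.5 kcal/mol gives -64.1 kcal/mol, which is the value computed at B3LYP-D3(BJ)/def2-TZVP to the tenth.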